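The first thing I read off the drawing is which groups sit next to the reacting atoms: `[H]/[N:5]=[CH:3]/OC[C:6](O)([OH:4])[C:2](=O)O>>O=[C:2](O)[CH:3](OC[C:6](O)=[O:4])[NH2:5]`. A carbon-carbon bond forms, a hydrogen-nitrogen bond forms, a carbon-carbon bond breaks, a hydrogen-oxygen bond breaks, a carbon-oxygen single bond becomes a double bond and a carbon-nitrogen double bond becomes a single bond: this step and the other members of its class, steps that start from one molecule, taken from a public data set and computed anew, share this pattern of bonds. The class takes in which changing bonds share an atom and leaves out all else in a structure; in size the members go up to 10 non-hydrogen atoms.

On the left, C3 carries one hydrogen and an ether oxygen, and it is double-bonded to N5. N5 bears a single hydrogen and nothing else. The ether oxygen is bonded to a methylene group, and the methylene group is bonded to C6. C6 holds two hydroxyl groups, one of them the O4-H4 unit, along with the methylene group and C2. C2 is the carbon of a carboxylic acid group, and its one link to the rest of the molecule is the bond to C6.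

Across the arrow, C2-C6 breaks and C3-C2 forms. O4-H4 breaks and N5-H4 forms. C6-O4 rises to a double bond, and C3-N5 drops to a single bond. At the saddle point the reacting atoms C2, C3, N5, H4, O4 and C6 form a ring of six atoms.

In the product, C3 bears the acid group of C2 and an amino group whose nitrogen, N5, carries two hydrogens. C6 is now the carbon of a second carboxylic acid group, with O4 as its carbonyl oxygen.

In this class one molecule passes through the saddle point; level, geometries and harmonic frequencies: B3LYP-D3(BJ)/def2-SVP; an ideal gas, 298.15 K, 1 atm; barriers count from the minimum at the reactant end of the path. Zero-point energy, thermal enthalpy and entropy all change on the way up; the first two changes, and minus the temperature times the third, make the electronic barrier a free energy of activation. The electronic barrier of this step, 46.7 kcal/mol, becomes 44.9 kcal/mol in free energy: the correction amounts to -1.8 kcal/mol. Over 30 counted steps of the class: a median correction of -2.8 kcal/mol, -4.2 kcal/mol to -1.8 kcal/mol for four in five; this step's correction lies at the upper end of that range. An estimate for a further step of the class: its electronic barrier with 2.8 kcal/mol taken off, give or take 1.4 kcal/mol; at least four counted steps in five bear that out. 46.7 kcal/mol less 2.8 kcal/mol leaves 43.9 kcal/mol; computed: 44.9 kcal/mol; the gap, 1.0 kcal/mol, lies inside the margin.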